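Question: for the shift of a methyl group from nitrogen to oxygen in `N[C:7](=O)[N@H+:1]([O-:2])[CH3:5]>>N[C:7](=O)[NH:1][O:2][CH3:5]`, how high is the barrier, and what does the transition state look like?

The forecaster could see the two drawn structures, the list of bonds that change, and the method to be used. It could see none of the energies, lengths or bond orders. The drawing of the reactant `[CH3:5][N@@H+:1]([O-:2])[C:7](N)=O` shows N1 with a formal positive charge. N1 carries a hydrogen, the methyl carbon C5, the carbonyl carbon C7 and O2, which has a formal negative charge. In the product `[CH3:5][O:2][NH:1][C:7](N)=O` both formal charges are gone, and C5 is bonded to O2. Between the two pictures C5-O2 forms and C5-N1 breaks. The atoms N1, O2 and C5 make a ring of three atoms at the saddle point.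

The forecaster reasoned that C5 would be held only weakly by both partners in such a ring. It thought that a shift of a saturated carbon between neighbouring atoms should be electronically disfavoured, so that the barrier should be high. The forecaster argued that the carbonyl group on C7 would pull electron density from N1 and make it an easier group to leave. It thought the anionic oxygen should be a reactive nucleophile as well, so that the barrier would be eased somewhat. On the position, the forecaster expected the release of energy to push the transition state toward the reactant side. It held that the three-membered ring would force the two partial bonds to like lengths, and it guessed a central transition state. The breaking bond was expected to be a little shorter than the forming one.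

Now the geometry from the calculation. The saddle point shows 1.92 Å for C5-O2 and 1.85 Å for C5-N1 at the transition state. For what follows, the charges are IAO charges and the bond orders are of Wiberg's kind, in the IAO basis, at B3LYP-D3(BJ)/def2-SVP on the data set's geometries. The calculation gives C5-O2 with a bond order of 0.40 at the transition state and C5-N1 with a bond order of 0.47. On the share of change in each: C5-O2 has made 39% of its change in bond order, and C5-N1 has made 52% of its change in bond order. For the pair, the two forming and breaking bonds have made 45% of their change in bond order on average. The calculation also gives a synchronicity of 0.85 at the transition state.

Next the energies, and their convention: the level is B3LYP-D3/TZVP in the gas phase and the energies are given in electronic energy, unless something else is named; a barrier is counted from the reactant as the data set optimised it on its own. The energies are the RGD1 data set's own, at B3LYP-D3/TZVP; the set assigned the saddle point to this reaction with a trained classifier and reports no path followed from it at a DFT level; bond orders and charges are ours, at B3LYP-D3(BJ)/def2-SVP on the data set's geometries. The calculation gives a 58.3 kcal/mol barrier in electronic energy at B3LYP-D3/TZVP in the gas phase (above the reactant as the data set optimised it on its own). For the step as a whole it gives a reaction energy of -14.8 kcal/mol in electronic energy at B3LYP-D3/TZVP in the gas phase (between the molecules of the two sides, each as the data set optimised it on its own). The back reaction has a reverse barrier of 73.1 kcal/mol in electronic energy at B3LYP-D3/TZVP in the gas phase (above the product as the data set optimised it on its own).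

The verdicts come item by item. On the barrier: the blind forecast of 44.0 kcal/mol for the barrier in electronic energy at B3LYP-D3/TZVP in the gas phase (above the reactant as the data set optimised it on its own) came out 14.3 kcal/mol too low. On the position of the saddle point: the blind forecast that the transition state would be central holds: the transition state is central. On the forming bond: the blind forecast of 2.00 Å for C5-O2 at the transition state came out 0.08 Å too long, which counts as a hit. On the breaking bond: the forecast of 1.95 Å for C5-N1 came out 0.10 Å too long, which counts as a hit.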